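`C[SiH2:2][CH2:1]/[CH:8]=[CH:6]/c1ccccn1>>C[SiH2:2][C@H:6](c1ccccn1)[CH:8]=[CH2:1]`

`C[SiH2:2][CH2:1]/[CH:8]=[CH:6]/c1ccc(F)cc1>>C[SiH2:2][C@H:6](c1ccc(F)cc1)[CH:8]=[CH2:1]`

The two reactions shown share their class: either one, taken from left to right as drawn, is a 1,3-silyl shift of an allylsilane.

The single change between the two: the 2-pyridyl member has a 2-pyridyl group where the 4-fluorophenyl member has a 4-fluorophenyl group. Left-hand side of each reaction: one molecule, with a silicon atom, Si2, that carries a methyl group and two hydrogens and is bonded to the methylene carbon C1. C1 is joined to C8, and C8 is double-bonded to C6, which carries the ring. Right-hand side of each: one molecule again, an isomer of the left-hand one, with Si2 on C6 and a vinyl end in which C8 is double-bonded to C1. Both members change the same bonds. The right-hand side has the new bond Si2-C6, and Si2-C1 is lost. C1-C8 rises to a double bond, and C8-C6 drops to a single bond. The changed group sits directly on C6 on both sides, so it is on an atom whose bonds change. In the 2-pyridyl group the ring nitrogen is next to the ring carbon bonded to C6, two bonds from C6. In the 4-fluorophenyl group the fluorine stands on the ring carbon opposite that one.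

The level B3LYP-D3(BJ)/def2-SVP and the gas phase are common to the four reaction energies; the structures of reactants and products were optimised once, at B3LYP-D3(BJ)/def2-SVP, and their harmonic frequencies come from that level too; a difference of 1.0 kcal/mol or less is too close to call; above that, the lower reaction energy is the more negative or less positive one; either member's reaction energy is a difference between the reactant and the product, each at its lowest located minimum: right-hand side less left-hand side; the zero-point-corrected energy of a molecule is its electronic energy together with what its harmonic vibrations hold at absolute zero.

In electronic energy the 2-pyridyl member shows a reaction energy of 4.8 kcal/mol, the 4-fluorophenyl member one of 6.2 kcal/mol, so that the 2-pyridyl member lies 1.4 kcal/mol lower.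

The 2-pyridyl member has a reaction energy of 4.7 kcal/mol in the zero-point-corrected energy, the 4-fluorophenyl member one of 6.0 kcal/mol: the 2-pyridyl member is lower in reaction energy by 1.3 kcal/mol.

Subtracting the 2-pyridyl member's reaction energy from the 4-fluorophenyl member's gives the energy of a formal exchange: the 4-fluorophenyl member's reaction forwards, the 2-pyridyl member's backwards.

The step from electronic energy to the zero-point-corrected energy changes the reaction energy of the 2-pyridyl member by -0.1 kcal/mol and that of the 4-fluorophenyl member by -0.2 kcal/mol; the difference between the two changes by 0.1 kcal/mol, from +1.4 kcal/mol to +1.3 kcal/mol.

The count for this class covers 241 pairs built from 183 reactions: a pair's difference changes by a median of 0.2 kcal/mol, against 0.2 kcal/mol for a reaction energy alone, both as sizes; in eight pairs out of ten the change is 0.3 kcal/mol or less; a lower member can be named in electronic energy in 133 pairs: in the zero-point-corrected energy the same member is lower in 120, the other in none, and the call is too close in 13; that count includes this pair.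

In the case of one more pair from this class, estimate the difference in the zero-point-corrected energy by the one in electronic energy; eight times out of ten the two lie within 0.3 kcal/mol; of the 133 ranked pairs the ranking survives in 120; for a single reaction energy the median shift, 0.2 kcal/mol, is not above the 0.2 kcal/mol by which a difference changes; what is measured is the change of the kind of energy, not the error of the harmonic treatment.

For this pair the rule is off by 0.1 kcal/mol, a miss within the 0.3 kcal/mol that covers eight pairs in ten; the ranking is the same both times: the 2-pyridyl member lies lower in electronic energy and in the zero-point-corrected energy.

How often such an estimate holds was counted on some computed cases of the class; for further cases it may hold less often.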